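`Brc1ccc([CH2:4][OH:3])cc1.C1CC1[CH:8]=[O:9]`

What becomes of the barrier when the cyclopropyl group on C8 in `Brc1ccc([CH2:4][OH:3])cc1.C1CC1[CH:8]=[O:9]>>Brc1ccc([CH:4]=[O:3])cc1.C1CC1[CH2:8][OH:9]` gives way to a methoxymethyl group, as in `Brc1ccc([CH2:4][OH:3])cc1.COC[CH:8]=[O:9]>>Brc1ccc([CH:4]=[O:3])cc1.COC[CH2:8][OH:9]`?

The structures settle what is changed and where. The alcohol `OCc1ccc(Br)cc1` is the hydrogen source in both members, and it leaves as the aldehyde `O=Cc1ccc(Br)cc1`. The partner is `[O:9]=[CH:8]C1CC1` in one member, with a three-membered ring bonded to C8, and `COC[CH:8]=[O:9]` in the other, with a methylene carbon standing between C8 and an ether oxygen. The two partners end as `OCC1CC1` and `COCCO`.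

Which bonds are involved? H4-C8 and H3-O9 form, while H4-C4 and O3-H3 break. C4-O3 rises to a double bond, and C8-O9 drops to a single bond. The varied group therefore sits directly on an atom that gains a bond, and everything on the alcohol side is identical in the two members.

Does a swap at that one position touch the barrier at all, and by how much? The level is ωB97M-V/def2-TZVP//B3LYP-D3(BJ)/def2-SVP in the gas phase, the energies are given in electronic energy and a barrier is counted from the separated molecules, unless something else is named. In the calculation, going from the cyclopropyl member to the methoxymethyl member lowers the barrier in electronic energy above the separated molecules at ωB97M-V/def2-TZVP//B3LYP-D3(BJ)/def2-SVP in the gas phase by 5.9 kcal/mol, from 28.0 kcal/mol to 22.1 kcal/mol.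

Now the transition states, one bond at a time. Charges are IAO charges and bond orders are Wiberg bond orders in the IAO basis, at B3LYP-D3(BJ)/def2-SVP. The bond to ask about at the outset is H4-C8, formed at the carbon that carries the group, and with it H4-C4, the bond that releases the same hydrogen. How do these two stand in each member, and how do they stand against the other pair? H4-C8, H3-O9, H4-C4 and O3-H3 are about equally far along at the transition state of the cyclopropyl member.

In the methoxymethyl member, the hydrogen moving between the two carbons comes next. H4-C4 and H4-C8 are about equally far along at the transition state of the methoxymethyl member.

What of H3, the hydrogen moving between the two oxygens, in that member? H3-O9 and O3-H3 are about equally far along at the transition state of the methoxymethyl member.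

Where do the two saddle points lie along the path? The transition state is central in both members.

What do the charges on the six reacting atoms and the overall progress of the bonds say when the members are set side by side? The two members are about the same in the mean share of their change in bond order that the four forming and breaking bonds have made, the charge on H4, the charge on C4, the charge on O3, the charge on H3, the charge on C8, the charge on O9 and the synchronicity, all at the transition state.

Where does the step end in each member? For the two ends of the step, the reaction energy in electronic energy between the separate, relaxed molecules of the two sides at ωB97M-V/def2-TZVP//B3LYP-D3(BJ)/def2-SVP in the gas phase for the methoxymethyl member, -7.0 kcal/mol, is lower than that for the cyclopropyl member, -0.1 kcal/mol.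

How far does the effect on the barrier hang on the level of theory? With the method used for the geometries, the barrier in electronic energy above the separated molecules at B3LYP-D3(BJ)/def2-SVP in the gas phase for the methoxymethyl member, 12.4 kcal/mol, is lower than that for the cyclopropyl member, 19.1 kcal/mol.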